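The reaction `C[C:5](=O)[CH2:2]/[C:8](N)=[N:7]/O>>C[C:5](=O)[N:7](O)[C:8](N)=[CH2:2]` has one bond to make and one to break. C5-N7 forms. C2-C5 breaks. This step is classed by the bonds that change in it: a carbon-nitrogen bond forms, a carbon-carbon bond breaks, a carbon-carbon single bond becomes a double bond and a carbon-nitrogen double bond becomes a single bond; the other members are steps that start from one molecule, taken from a public data set and computed anew, that share this pattern. In the steps of one class the same bonds change and the same ones share an atom; the members have at most 10 non-hydrogen atoms.

The reactant is an open chain with a ketone at one end and an amidoxime at the other, joined through the methylene carbon C2. C5 is the ketone carbon: it bears a methyl group and the carbonyl oxygen, and its third bond runs to C2. C8 bears an amino group, is bonded to C2 by a single bond and is bonded to N7 by a double bond. N7 bears a hydroxyl group. The acetyl group, made up of C5 with its methyl group and carbonyl oxygen, passes from C2 to N7. At the saddle point the reacting atoms C2, C5, N7 and C8 form a ring of four atoms. C2-C8 rises to a double bond, and C8-N7 drops to a single bond. In the product C2 is a methylene end, and N7 bears the acetyl group, the hydroxyl group and C8.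

B3LYP-D3(BJ)/def2-SVP, gas phase, for energies, geometries and harmonic frequencies alike; in this class one molecule passes through the saddle point, and both barriers count from the minimum at the reactant end of the path. A barrier with zero-point energy is the electronic barrier plus the change in the energy that vibrations retain at absolute zero. With zero-point energy the barrier of this step reads 42.9 kcal/mol, in electronic energy 44.4 kcal/mol: they differ by the correction, -1.5 kcal/mol. Four in five of 281 counted steps of the class show a correction from -3.2 kcal/mol to -1.4 kcal/mol, median -2.1 kcal/mol; this step's correction lies inside that range. On a further step of the class take 2.1 kcal/mol off the electronic barrier and keep a margin of 1.1 kcal/mol: that held in at least four of five counted steps. What the median correction gives here, 42.3 kcal/mol, misses the computed 42.9 kcal/mol by 0.6 kcal/mol: inside the margin.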